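A: Bonds to make and break, by label, in this drawing: `C(Oc1[c:4]c(nc(c1)S(c1ccccc1)(=O)=O)OC(C)C)[CH:9]=[CH2:5]>>c1(S(=O)(c2nc([c:4]3c(c2)OC[CH:9][CH2:5]3)OC(C)C)=O)ccccc1`. C5-C4 forms. Nothing drawn breaks, and C5-C9 turns into a single bond.

B: What surrounds those atoms?

A: In the reactant C4 is the ring carbon with the open valence. One neighbour bears the isopropoxy group, the other bears the allyl oxygen. C5 is the terminal methylene of the allyl group, and C9 joins it to the methylene on oxygen. The phenylsulfonyl group stands on the ring across from C4, next to the ring nitrogen. In the product the open valence sits on C9.

B: What class of step is this?

A: What happens here is an attack of an aryl radical on an allyl group that closes a six-membered ring.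

B: How far apart are C5 and C4 in the transition structure, and how far has C5-C9 stretched there?

A: The computed structure has C5-C4 of length 2.34 Å in the transition structure and a C5-C9 distance of 1.34 Å in the transition state.

B: And the reference lengths on either side?

A: For the alkene bond the computation returns C5-C9 measuring 1.32 Å in the path's first minimum.

B: In the product?

A: The new ring shows a C5-C4 length of 1.50 Å at the path's product end and a C5-C9 distance of 1.48 Å at the path's end.

B: How high is the barrier, and where does the step finish?

A: Both geometries and energies were taken from OrbMol v2, which is a neural network potential. Barriers start from the minimum on the reactant side, as gas-phase free energy (low modes treated after Grimme, 1 atm and 298 K). The calculation finds a barrier of 4.8 kcal/mol. The step comes with a reaction energy that comes to -40.7 kcal/mol between the two end minima. The path was traced from a single initial conformer. The potential was trained to match ωB97M-V with def2-TZVPD.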